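Reading the groups off `C[c:7]1[n:4][n:2][cH:9][n:8][n:6]1.C[C:11]#[C:10]Br>>C[C@@:7]12[N:4]=[N:2][C@@H:9]([N:8]=[N:6]1)[C:10](Br)=[C:11]2C`: C7 of the ring carries a methyl group and C9 a hydrogen, while on the alkyne C11 carries a methyl group and C10 a bromine.

The step drawn here, read from left to right, is a Diels-Alder reaction of an azine with an alkyne.

Left side, two molecules. One is a methyl-substituted tetrazine, its six ring atoms running C7, N4, N2, C9, N8, N6, with a pair of nitrogens between the two ring carbons on each side. The other is bromopropyne. Right side, one molecule: a bicycle with two bridgeheads and three bridges of two atoms each. C7 and C9 are the bridgeheads; N4 and N2 make one bridge, N6 and N8 the second, C11 and C10 the third. New on the product side: C7-C11 forms and C9-C10 forms, and these two bonds join the molecules. No bond is lost outright; the rest is a change of order. C7-N4, C7-N6, N2-C9 and N8-C9 each drop to a single bond, N4-N2 and N6-N8 each rise to a double bond, and the triple bond C11-C10 drops to a double bond. Orientation as drawn: methyl-bearing C11 bonds to methyl-bearing C7, which puts the two methyl groups on neighbouring carbons, and bromine-bearing C10 bonds to hydrogen-bearing C9. C7 and C9 are both drawn as stereocentres in the product.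

Geometries, harmonic frequencies and energies are all computed at B3LYP-D3(BJ)/def2-SVP in the gas phase; the two reaction energies told here are taken between the separate, relaxed molecules of the two sides, as the product side's energy less the reactant side's; the class is one in which two molecules become one; each species counts as an ideal gas at 1 atm, 298.15 K; what is called the entropy term is minus the temperature times the change of entropy: plus where entropy is lost, minus where it is gained. This step's reaction energy is -43.0 kcal/mol in electronic energy and -25.6 kcal/mol in free energy: a correction of +17.4 kcal/mol. By itself the entropy term is +15.6 kcal/mol: of two molecules' translation and rotation only one molecule's is left in the product; what is left of the correction, +1.8 kcal/mol, is zero-point energy and thermal enthalpy. For the 30,148 computed steps of whatever class in which two molecules become one, the largest with 28 non-hydrogen atoms, the median of the corrections is +18.1 kcal/mol and four in five fall between +16.0 kcal/mol and +19.8 kcal/mol; so the rule by the count of molecules reads, for a step of no known class: its electronic reaction energy plus 18.1 kcal/mol, with 2.1 kcal/mol as the margin. The margin is too narrow for some kinds of joining, though, whose correction is only about 15 kcal/mol. +17.7 kcal/mol is the median correction of 182 counted steps of this one class; four in five of them lie from +15.7 kcal/mol to +19.3 kcal/mol; this step's own correction lies inside that range. The class's own rule puts the reaction energy in free energy of a further step of the class at its electronic reaction energy plus 17.7 kcal/mol, margin 2.0 kcal/mol (that range's widest reach from the median: at least four in five of the counted corrections are inside that margin); it is the correction's spread that the margin measures: how accurate the reaction energy is at this level is another matter. On this step, by the count of molecules alone, -43.0 kcal/mol plus 18.1 kcal/mol gives -24.9 kcal/mol, which lies 0.7 kcal/mol from the computed -25.6 kcal/mol: inside the count's margin of 2.1 kcal/mol. By the class's rule the estimate is -43.0 kcal/mol plus 17.7 kcal/mol, or -25.3 kcal/mol: a gap of 0.3 kcal/mol to the computed -25.6 kcal/mol, inside that rule's margin of 2.0 kcal/mol; on this step the class's rule is the closer of the two.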